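The bonds to be made and broken are read from the reaction as drawn: `CO[C:6](=[O:3])[CH-:1][N+:2]#[C:7]C1CCCC1>>CO[c:6]1[o:3][c:7](C2CCCC2)[n:2][cH:1]1`. As drawn, from left to right, this step is a ring closure of a C-acyl nitrile ylide to an oxazole. The bond to be made is C7-O3, and the drawing shows none that has to be broken outright. In the reactant, C1 bears one hydrogen and a formal negative charge and is joined to N2 and to the ester carbon C6. N2 bears a formal positive charge and is triply bonded to C7, so the two formal charges cancel and the molecule is neutral. C7 also carries a cyclopentyl group. C6 carries a methoxy group and the carbonyl oxygen O3, which is bonded to nothing else. Closing C7-O3 joins the two ends of the chain C7, N2, C1, C6, O3. In the drawing of the product with localised bonds, C6-O3 drops to a single bond, C1-C6 rises to a double bond, and the triple bond C7-N2 becomes a double bond. What is new in the product is a five-membered oxazole ring, uncharged as drawn, in which O3 bonds to C6 and to C7. Measured from the reactant at its lowest located minimum, the two barriers share one level, B3LYP-D3(BJ)/def2-SVP, which also gave geometries and harmonic frequencies; the gas counts as ideal, 1 atm, 298.15 K; in this class one molecule passes through the saddle point. Zero-point energy, thermal enthalpy and entropy all change on the way up; the first two changes, and minus the temperature times the third, make the electronic barrier a free energy of activation. The correction of +0.9 kcal/mol carries this step's electronic barrier, 8.1 kcal/mol, to the barrier in free energy, 9.0 kcal/mol. +1.8 kcal/mol is the entropy term by itself: translation and nearly all rotation of the single molecule carry through to the saddle point unchanged. 54 steps of the class are counted: their median correction is +0.9 kcal/mol, and four of five run from 0.0 kcal/mol to +1.6 kcal/mol; this step's correction lies inside that range. With 0.9 kcal/mol added, the electronic barrier met the barrier in free energy within 0.9 kcal/mol in at least four of five counted steps; the same serves for a further step of the class. 8.1 kcal/mol plus 0.9 kcal/mol makes 9.0 kcal/mol; computed: 9.0 kcal/mol; the gap, 0.0 kcal/mol, lies inside the margin.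

How often such an estimate holds was counted on some computed cases of the class; for further cases it may hold less often.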